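Student: Two molecules join into one here. Do the new bonds form in step, or does one run on?

Tutor: Which of the new bonds stands further along at the transition state? Keep hold of that question, and let us reach it patiently from the drawing: `C[C:7]#[N+:2][CH2-:6].C[C@H](Br)[CH:1]=[O:3]>>C[C@H](Br)[C@H:1]1[C:7](C)=[N:2][CH2:6][O:3]1`. As drawn, from left to right, this step is a 1,3-dipolar cycloaddition of a nitrile ylide to a carbonyl group. Partner A is `[CH2-:6][N+:2]#[C:7]C`, which bears N2, C6 and C7, and partner B is `C[C@H](Br)[CH:1]=[O:3]`, which bears C1 and O3.

Now read the atoms off. In partner A, C6 is a methylene end with the negative formal charge, N2 carries the positive one, and C7 bears a methyl group. In partner B, C1 is the carbonyl carbon, double-bonded to O3, and its neighbour is a stereocentre with bromine and a methyl group. Two bonds form, C7-C1 and C6-O3, while C1-O3 drops to a single bond and N2-C7 drops from a triple to a double bond. The product is a ring of five atoms.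

What is open? How long are the new bonds at the saddle point, which has a single imaginary frequency of 173i cm-1? The optimised structure has C7-C1 at 2.12 Å and C6-O3 at 2.54 Å at the transition state. For comparison, the path ends with C7-C1 at 1.53 Å at the product end of the path and C6-O3 at 1.43 Å.

How far has each bond come? The charges are IAO charges and the bond orders are of Wiberg's kind, in the IAO basis, at B3LYP-D3(BJ)/def2-SVP. The calculation finds a bond order of 0.37 for C7-C1 at the transition state and a bond order of 0.14 for C6-O3. C7-C1 has made 30% of its change in bond order, and C6-O3 has made 11% of its change in bond order. There is the answer to your question: at the transition state, C7-C1 is further along than C6-O3. The old carbonyl link stands at a bond order of 1.61 for C1-O3 at the transition state. Where does that place the saddle point along the path? On average the two forming bonds stand at 20% of their change in bond order, and the transition state is early.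

Which partner gives electrons on the way there? Partner A has given up 0.30 e of charge at the transition state, and partner B has taken up 0.30 e of charge at the transition state. Turning to the orbitals, the gap from the HOMO of partner A to the LUMO of partner B at B3LYP-D3(BJ)/def2-SVP, 3.7 eV, is smaller than the gap from the HOMO of partner B to the LUMO of partner A at B3LYP-D3(BJ)/def2-SVP, 7.2 eV.

Energies come next. What follows is electronic energy at ωB97M-V/def2-TZVP on geometries from B3LYP-D3(BJ)/def2-SVP in the gas phase wherever nothing else is named, with each barrier counted from the complex of the two partners. Which partner takes the greater effort to bend into shape? In the calculation, the electronic distortion energy of partner B at B3LYP-D3(BJ)/def2-SVP in the gas phase, 9.7 kcal/mol, is larger than that of partner A, 7.3 kcal/mol.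

How high is the climb, then? The calculation gives a 1.4 kcal/mol barrier in electronic energy above the complex of the two partners at ωB97M-V/def2-TZVP//B3LYP-D3(BJ)/def2-SVP in the gas phase. And where does the step end? The computed path closes with a reaction energy in electronic energy between the minima at the two ends of the path at ωB97M-V/def2-TZVP//B3LYP-D3(BJ)/def2-SVP in the gas phase that comes to -59.2 kcal/mol.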